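`[C@@H]1(NC(c2c(cc(N)c(c2)Cl)OC)=O)CC[N:8]2[C@@H](CCC[C@@H]2C1)c1ccccc1.[CH3:1][Br:9]`

A: On N8 sit three carbons and no hydrogen, and on C1 sit three hydrogens and Br9, as the drawing has it: `[C@@H]1(NC(c2c(cc(N)c(c2)Cl)OC)=O)CC[N:8]2[C@@H](CCC[C@@H]2C1)c1ccccc1.[CH3:1][Br:9]>>COc1cc(N)c(Cl)cc1C(=O)N[C@@H]1CC[N@+:8]2([CH3:1])[C@H](CCC[C@H]2c2ccccc2)C1.[Br-:9]`. Of the carbons on N8, one carries a phenyl group, one is a ring-fusion carbon and one is a methylene. The substrate holds two fused six-membered rings. N8 belongs to both.

B: Which bonds change?

A: N8-C1 forms and C1-Br9 breaks. In the product N8 bears four carbons and a formal positive charge, and the bromine stands apart as an anion. As drawn, the step is a halide displacement at carbon by a tertiary amine.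

B: What would one expect from these structures?

A: The forecaster reasoned that two neutral partners would become a separating ion pair, with only the attraction between the ions to ease the charge. The forecaster judged that the branched carbons beside N8 and the phenyl group would obstruct the approach to its lone pair. It reasoned that this would raise the barrier.

B: And the two bonds?

A: The forecaster expected C1-Br9 to stretch as the charge separates. The forecaster expected N8-C1 to be kept slightly long by the groups around N8.

B: Now the geometries.

A: In the reactant the calculation yields C1-Br9 measuring 1.94 Å at the reactant end. The optimised saddle point has N8-C1 at 2.01 Å and C1-Br9 at 2.46 Å at the saddle point. In the product there is N8-C1 measuring 1.49 Å at the end of the path.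

B: And the forming bond against the forecast?

A: The blind forecast of 2.08 Å for N8-C1 at the saddle point proved 0.07 Å too long.

B: The departing bromine?

A: Here, the guess of 2.45 Å for C1-Br9 came out 0.01 Å too short. Now the bonding. Bond orders (Wiberg) and charges are from GFN2-xTB.

B: How far has each bond changed at the transition state?

A: The saddle point carries an N8-C1 bond order of 0.37 in the transition structure and a C1-Br9 bond order of 0.56.

B: Which partner gives electrons?

A: The substrate has given up charge at the transition state, and the bromomethane has taken up charge at the saddle point.

B: How high does the barrier lie?

A: The origin of both geometries and energies is OrbMol v2 (a neural network potential). Values are gas-phase free energy (low modes after Grimme, 298 K, 1 atm), measured from the two partners' complex, where nothing else is named. The climb comes out as a barrier of 32.2 kcal/mol. The path began from a single initial conformer.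

B: And set against the forecast?

A: The blind forecast of 23.0 kcal/mol for the barrier ended up 9.2 kcal/mol too low. The potential was trained to match ωB97M-V in def2-TZVPD.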